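In the reaction as drawn, `[CH:7]#[N+:3][CH2-:4].COC[CH:6]=[CH2:1]>>COC[C@@H:6]1[CH2:4][N:3]=[CH:7][CH2:1]1`, a methoxymethyl group sits on the alkene carbon C6, and hydrogen alone sits on every other reacting carbon. As drawn, from left to right, this step is a 1,3-dipolar cycloaddition of a nitrile ylide to an alkene. One molecule is the nitrile ylide, a chain of three heavy atoms: C7, N3 and C4. C7 bears one hydrogen and is joined to N3 by a triple bond. N3 stands between the two carbons and carries the formal positive charge. C4 is a methylene carbon with the formal negative charge, joined to N3 by a single bond. The other molecule is an alkene with an ether group in its side chain. C1 is its methylene end, double-bonded to C6, and C6 bears one hydrogen and the methylene carbon of the methoxymethyl group. Both ends of the ylide carry hydrogen alone, whereas the two alkene carbons differ as drawn. Each end carbon of the ylide meets one alkene carbon. C7-C1 forms between the triple-bonded carbon of the ylide and the methylene end of the alkene. C4-C6 forms between the methylene carbon of the ylide and the substituted alkene carbon. C1-C6 drops to a single bond, and N3-C7 drops to a double bond. Two bonds form and none breaks. The product is a neutral five-membered ring of C1, C6, C4, N3 and C7 that holds a carbon-nitrogen double bond. In this ring C7 bears C1 and its one hydrogen, and C6 is a stereocentre bearing the methoxymethyl group. Geometries from B3LYP-D3(BJ)/def2-SVP; on them electronic energies in the gas phase, barriers from the separated molecules. From M06-2X/def2-TZVP to ωB97M-V/def2-TZVP this step's barrier goes from 7.2 kcal/mol to 7.3 kcal/mol: by +0.1 kcal/mol. In its class, 102 steps computed alike, the same change comes to -0.2 kcal/mol in the median and to between -0.5 kcal/mol and +0.1 kcal/mol in eight of ten: this step lies at the upper edge of that span. The class's median move, -0.2 kcal/mol, is small: what counts on a next step of this class computed alike is the allowance: the barrier at M06-2X/def2-TZVP with the median added came within 0.3 kcal/mol of the barrier at ωB97M-V/def2-TZVP in eight of ten or more of these steps. For this step the sum is 7.0 kcal/mol and the barrier at ωB97M-V/def2-TZVP 7.3 kcal/mol: 0.3 kcal/mol apart, within the allowance.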